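Groups to begin with. In `CC(=O)[C:5]#[N+:2][N-:7]C` an acetyl group sits on C5 and a methyl group sits on N7, while N2, between them, bears no substituent. As drawn, C5 is triple-bonded to N2, N2 carries a formal plus charge, and N7 carries a formal minus charge. The molecule as a whole is neutral, with its two charges on neighbouring nitrogens. The partner, `COC[C:1]#[CH:6]`, is a small ether with a carbon-carbon triple bond at its end: C6 is the terminal carbon, bearing one hydrogen, and C1 carries a methoxymethyl group. The two molecules join end to end. Two bonds form, C5-C6 and N7-C1, and they tie the ends of the chain C5, N2, N7 to the two carbons of the triple bond. The drawn triple bonds C5-N2 and C6-C1 end up as bonds inside a ring. The product is `COC[c:1]1[n:7](C)[n:2][c:5](C(C)=O)[cH:6]1`, with a new five-membered ring of C1, C6, C5, N2 and N7 and no formal charges left. In it C5 bears the acetyl group and a bond to C6, N7 bears the methyl group and a bond to C1, and C1 bears the methoxymethyl group.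

This reaction's class has a card (a summary in numbers, counted over reactions of one class), which rests on 30 reactions of our own computing; each is, as drawn, a 1,3-dipolar cycloaddition of a nitrile imine to an alkyne; without exception they pair a nitrile imine with a terminal alkyne; of each the card counts the path that bonds the substituted carbon of the alkyne to the nitrogen end of the dipole. Electronic energies throughout, at ωB97M-V/def2-TZVP//B3LYP-D3(BJ)/def2-SVP in the gas phase; barriers are measured from the separated molecules. The card's median barrier is 6.0 kcal/mol, and eight of ten of its barriers lie between 1.4 kcal/mol and 8.8 kcal/mol. For a member left out, the estimate by the others' median lies 2.5 kcal/mol from its calculated barrier on the mean; it comes within two kcal/mol for 47% of the members. This reaction's own estimate, made without it, is 6.0 kcal/mol. This reaction's calculated barrier is 4.0 kcal/mol. That lies inside the span of the card's middle eight tenths. The estimate stands 2.0 kcal/mol too high, which is about as large as the 2.5 kcal/mol that the card errs by on the mean. At the saddle point, eight of ten of the card's reactions show C5-C6 at 2.24 Å to 2.35 Å; estimate 2.29 Å, calculation 2.30 Å; eight of ten of the card's reactions show N7-C1 at 2.45 Å to 2.70 Å; estimate 2.61 Å, calculation 2.62 Å.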